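Reacting atoms first, in `C=N[N:8](N)/[CH:6]=[CH:4]/C=O>>C=N[N@@+:8]1(N)[C@@H:4](C=O)[CH-:6]1`: N8 carries an amino group and a methyleneamino group, C6 is its neighbour and has one hydrogen, and C4 at the other end of the double bond has one hydrogen and a formyl group.

The bonds that change in this step: a carbon-nitrogen bond forms and a carbon-carbon double bond becomes a single bond; the members of its class, steps that start from one molecule, drawn from a public data set and recomputed here, share this pattern.

The sorting looks at the changing bonds and at which of them share an atom, at nothing beyond in the molecule; the members hold up to 10 non-hydrogen atoms.

The reactant `C=N[N:8](N)/[CH:6]=[CH:4]/C=O` is an open chain, with no ring and no formal charge. N8 is a neutral nitrogen with three bonds, and the third of them goes to C6. The methyleneamino group has its own carbon-nitrogen double bond and the formyl group its carbon-oxygen double bond, so the molecule holds three double bonds in all, and C6-C4 is the one that takes part. N8 and C4 are unbonded in the reactant, with C6 between them. N8-C4 forms, and C6-C4 drops to a single bond. N8 is joined to C6, so a ring closes. The product `C=N[N@+:8]1(N)[CH-:6][C@@H:4]1C=O` holds a three-membered ring of one nitrogen and two carbons. N8 now bears a formal positive charge, with C4, C6, the amino group and the methyleneamino group attached. C6 bears a formal negative charge and one hydrogen. C4 is now a stereocentre, bearing its hydrogen, the formyl group and two ring bonds.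

Barriers from the minimum at the reactant end of the path, in electronic energy, in the gas phase, on geometries optimised at B3LYP-D3(BJ)/def2-SVP.

90.3 kcal/mol at B3LYP/def2-SVP, 89.0 kcal/mol at B3LYP-D3(BJ)/def2-SVP: this step's barrier moves by -1.3 kcal/mol between the two.

Over 96 steps of the class, computed alike, that change has a median of -0.4 kcal/mol; its middle eight tenths run from -1.3 kcal/mol to +0.4 kcal/mol: this step lies at the lower edge of that span.

A small median move, -0.4 kcal/mol: the allowance is what to mind; what carries over to a next step computed alike is the barrier at B3LYP/def2-SVP plus the class's median, with an allowance of 0.9 kcal/mol, as an estimate of the barrier at B3LYP-D3(BJ)/def2-SVP: of the steps counted, eight of ten or more bear that out.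

This step's own barriers, 90.3 kcal/mol at B3LYP/def2-SVP and 89.0 kcal/mol at B3LYP-D3(BJ)/def2-SVP, differ by 1.3 kcal/mol; with the median added the sum reads 89.9 kcal/mol and misses by 0.9 kcal/mol: within the allowance.

This step belongs to the 96 steps counted.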